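Read as drawn, `CC[C:5]#[N+:8][CH2-:4].COC(OC)[C:2]#[C:3]C>>CC[C:5]1=[N:8][CH2:4][C:2](C(OC)OC)=[C:3]1C` has an ethyl group on C5 and two hydrogens on C4 in one partner, and a dimethoxymethyl group on C2 and a methyl group on C3 in the other. As drawn, from left to right, this step is a 1,3-dipolar cycloaddition of a nitrile ylide to an alkyne.

On the left, `CC[C:5]#[N+:8][CH2-:4]` has C5 triple-bonded to N8, and N8 singly bonded to C4, a methylene end. N8 bears a formal positive charge and C4 a formal negative charge, and the molecule as a whole is neutral. Its partner, `COC(OC)[C:2]#[C:3]C`, has a triple bond between C2 and C3, and neither of these carbons bears a hydrogen. The carbon attached to C2 holds two methoxy groups and one hydrogen. On the right stands `CC[C:5]1=[N:8][CH2:4][C:2](C(OC)OC)=[C:3]1C`, a neutral molecule built on a five-membered ring of four carbons and one nitrogen. Two bonds form, C5-C3 and C4-C2, each joining a carbon of one partner to a carbon of the other. No bond between two atoms is gone from the drawing. The triple bond C3-C2 is drawn as a double bond on the product side. The triple bond between carbon and nitrogen is likewise drawn there as a double bond. C4 and N8 carry no formal charge on the product side.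

Each reaction energy is taken between the separate, relaxed molecules of the two sides; one set of geometries, optimised at B3LYP-D3(BJ)/def2-SVP, serves both levels; the comparison is of electronic energies in the gas phase. For this step the calculation gives a reaction energy of -87.6 kcal/mol at B3LYP/def2-SVP and of -96.4 kcal/mol at B3LYP-D3(BJ)/def2-SVP, a shift of -8.8 kcal/mol. For this class (296 counted steps), the shift has its median at -7.3 kcal/mol; -9.4 kcal/mol to -5.8 kcal/mol holds eight of ten; this step is among those counted and lies inside that span. As to a further step of the class, take 7.3 kcal/mol off its reaction energy at B3LYP/def2-SVP to estimate the one at B3LYP-D3(BJ)/def2-SVP, allowing 2.1 kcal/mol, that span's farthest reach from its median; the margin tells how well the one level can stand in for the other in this class, not how accurate either is. This step by the rule: -87.6 kcal/mol less 7.3 kcal/mol comes to -94.9 kcal/mol; the calculation at B3LYP-D3(BJ)/def2-SVP has -96.4 kcal/mol; the difference, 1.5 kcal/mol, is inside the margin.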